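The forecaster could see the structures and the bonds that change; every energy, length and bond order of the calculation stayed hidden. The reaction as drawn is `CC(=O)[N-:8]/[N+:3](C)=[N:4]/C.C/[CH:6]=[CH:7]\C>>CC(=O)[N:8]1[N:3](C)[N:4](C)[C@@H:6](C)[C@H:7]1C`. As drawn, from left to right, this step is a 1,3-dipolar cycloaddition of an azimine to an alkene. Partner A is `C/[N:4]=[N+:3](\C)[N-:8]C(C)=O`, which bears N3, N4 and N8, and partner B is `C/[CH:6]=[CH:7]\C`, which bears C6 and C7.

Reading the labels, N8 carries a formal negative charge and the acetyl group. N3 is the central atom of the chain, with a formal positive charge and a methyl group, and N4, at the other end of the chain, bears a methyl group of its own. Each alkene carbon, C6 and C7, carries one methyl group, and these two methyl groups stand cis as drawn. Two bonds form, N4-C6 and N8-C7. The drawn double bond N4-N3 drops to a single bond, and the drawn double bond C6-C7 drops to a single bond as well. The product, `CC(=O)N1[C@H](C)[C@H](C)N(C)N1C`, is a five-membered ring of three contiguous nitrogen atoms and two carbon atoms.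

The forecaster reasoned that the unactivated alkene would keep the electronic barrier from being low. The forecaster argued that the union of two molecules would add an entropic penalty on top. The forecaster concluded that these two costs would set the free-energy barrier. The forecaster assumed that the two new bonds would form fairly synchronously. The forecaster reasoned that the acetyl group would pull electron density from N8 and make it less nucleophilic. It expected N8-C7 to lag slightly behind N4-C6 at the transition state. The forecaster guessed a length for each forming bond on that footing. It pictured a transition state lying roughly midway between reactants and product.

Geometry comes before energy. The computed ring of the product has an N4-C6 distance of 1.46 Å at the product end of the path and an N8-C7 distance of 1.48 Å. The transition state of this step has the endo shape. Its optimised structure has an N4-C6 distance of 2.12 Å at the transition state. The forecast of 2.18 Å for N4-C6 came out 0.06 Å too long, which counts as a hit. The same structure has an N8-C7 distance of 2.16 Å. The forecast of 2.27 Å for N8-C7 came out 0.11 Å too long, which counts as a hit.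

The next question is what the two partners bring to this structure in energy. Unless something else is named, an energy here is a free energy (low modes after Grimme, 1 atm) at ωB97M-V/def2-TZVP on geometries from B3LYP-D3(BJ)/def2-SVP in the gas phase, and a barrier is counted from the separated molecules. Among the frontier orbitals, the calculation places the HOMO of partner A at -6.1 eV at B3LYP-D3(BJ)/def2-SVP and the LUMO of partner A at -1.8 eV at B3LYP-D3(BJ)/def2-SVP. Its levels for the alkene are the HOMO of partner B at -6.6 eV at B3LYP-D3(BJ)/def2-SVP and the LUMO of partner B at 0.7 eV at B3LYP-D3(BJ)/def2-SVP. The gap from the HOMO of partner A to the LUMO of partner B at B3LYP-D3(BJ)/def2-SVP, 6.8 eV, is larger than the gap from the HOMO of partner B to the LUMO of partner A at B3LYP-D3(BJ)/def2-SVP, 4.8 eV.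

Reaching the transition-state shape costs each partner energy. The electronic distortion energy of partner A at B3LYP-D3(BJ)/def2-SVP in the gas phase, 12.0 kcal/mol, and that of partner B, 11.5 kcal/mol, are about the same. Set against these costs stands an electronic interaction energy of -15.3 kcal/mol between the two distorted partners at the transition state at B3LYP-D3(BJ)/def2-SVP in the gas phase. The 12.0 kcal/mol of electronic energy to distort partner A, the 11.5 kcal/mol of electronic energy to distort partner B and the electronic interaction energy of -15.3 kcal/mol between them add up to the barrier of 8.2 kcal/mol in electronic energy above the separated molecules at B3LYP-D3(BJ)/def2-SVP in the gas phase. For the climb to the saddle point, the calculation arrives at a barrier in free energy (low modes after Grimme, 1 atm) above the separated molecules at ωB97M-V/def2-TZVP//B3LYP-D3(BJ)/def2-SVP in the gas phase that comes to 29.9 kcal/mol. The blind forecast of 27.0 kcal/mol for the barrier in free energy (low modes after Grimme, 1 atm) above the separated molecules at ωB97M-V/def2-TZVP//B3LYP-D3(BJ)/def2-SVP in the gas phase came out 2.9 kcal/mol too low. The step as a whole comes with a reaction energy of -31.2 kcal/mol in free energy (low modes after Grimme, 1 atm) between the separate, relaxed molecules of the two sides at ωB97M-V/def2-TZVP//B3LYP-D3(BJ)/def2-SVP in the gas phase.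

What remains is the bonding at the saddle point, and that needs a definition of its terms. Bond orders are Wiberg bond orders in the IAO basis and charges are IAO charges, at B3LYP-D3(BJ)/def2-SVP. The two new bonds stand at a bond order of 0.40 for N4-C6 at the transition state and a bond order of 0.35 for N8-C7. The two drawn double bonds stand at a bond order of 1.31 for N4-N3 and a bond order of 1.45 for C6-C7. The path runs in one stage, and along the path N4-C6 and N8-C7 change together. N4-C6 has covered 41% of the way to its product bond order at the transition state, and N8-C7 has covered 37% of the way to its product bond order. At the transition state, N4-C6 and N8-C7 are about equally far along. On average the two forming bonds stand at 39% of their change in bond order at the transition state. The blind forecast that the transition state would be central does not hold: the saddle point is early.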